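In `CC(=O)O[C:3]([CH:2]=[CH2:4])=[CH2:1].N#C[C:9](C#N)=[CH2:7]>>CC(=O)O[C:3]1=[CH:2][CH2:4][CH2:7][C:9](C#N)(C#N)[CH2:1]1` two bonds have to be made, C4-C7 and C1-C9. C1 and C4 are the two ends of the four-carbon chain C1, C3, C2, C4, while C7 and C9 are the two carbons of the partner's double bond, with C9 carrying two cyano groups. The drawn product also requires that C3-C1 drops to a single bond, that C4-C2 drops to a single bond, that C7-C9 drops to a single bond, and that C2-C3 rises to a double bond. What comes out is a ring of six carbons.

What exactly has been varied? One group, on C3. The acetoxy member starts from `[CH2:4]=[CH:2][C:3](=[CH2:1])OC(C)=O`, the methyl member from `[CH2:4]=[CH:2][C:3](=[CH2:1])C`, and the partner is the same in both. C3 takes part in neither forming bond. It is attached to C1, which does take part, and to C2, which does not.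

A sceptic wants several things settled before saying anything about this group. Does the barrier change at all? Which of the two new bonds has come further in each member? What charge sits on C1, the atom beside the carbon that carries the group? Where does each step end?

The barrier comes first, and it needs a stated convention. Here the level is ωB97M-V/def2-TZVP//B3LYP-D3(BJ)/def2-SVP in the gas phase, energies are told in electronic energy and a barrier is measured from the separated molecules, save where something else is named. In the calculation, going from the methyl member to the acetoxy member lowers the barrier in electronic energy above the separated molecules at ωB97M-V/def2-TZVP//B3LYP-D3(BJ)/def2-SVP in the gas phase by 1.7 kcal/mol, from 13.7 kcal/mol to 12.0 kcal/mol.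

The saddle points themselves come next. The charges are IAO charges and the bond orders are of Wiberg's kind, in the IAO basis, at B3LYP-D3(BJ)/def2-SVP. C1-C9 is the forming bond whose end C1 is attached to C3, the carrier of the group, and C4-C7 lies at the other end of the chain. Which of them has come further? At the transition state of the acetoxy member, C4-C7 is further along than C1-C9, and at the transition state of the methyl member, C4-C7 is further along than C1-C9. How far along the path do the two saddle points stand? The transition state is early in both members. For the remaining measures at the saddle point, the two members are about the same in the mean share of their change in bond order that the two forming bonds have made, the charge on C4, the charge on C7, the charge on C9 and the synchronicity, all at the transition state.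

That leaves C1 itself, the atom beside the varied position. The calculation places -0.25 e on C1 at the transition state of the acetoxy member, beside -0.23 e on C1 at the transition state of the methyl member.

Where does the step end? Each member closes its ring with the group still on C3, and C2-C3 is now the double bond. For the energy of that closure, the reaction energy in electronic energy between the separate, relaxed molecules of the two sides at ωB97M-V/def2-TZVP//B3LYP-D3(BJ)/def2-SVP in the gas phase for the methyl member, -48.6 kcal/mol, and that for the acetoxy member, -49.5 kcal/mol, are about the same.

One check remains: how do the two barriers compare at the level of the geometries? In the calculation, the barrier in electronic energy above the separated molecules at B3LYP-D3(BJ)/def2-SVP in the gas phase for the methyl member, 6.4 kcal/mol, and that for the acetoxy member, 5.4 kcal/mol, are about the same.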